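The ring of `C[n:3]1[n:1][n:8][c:9](-c2ccccc2Br)[n:6]1` is five-membered and holds four nitrogen atoms and one carbon atom. A methyl group sits on N3, and a phenyl ring with bromine at its ortho position sits on C9. N6 stands between N3 and C9, while N1 and N8 form the other side of the ring. The reaction as drawn is `C[n:3]1[n:1][n:8][c:9](-c2ccccc2Br)[n:6]1>>C[N-:3][N+:6]#[C:9]c1ccccc1Br.[N:1]#[N:8]`. Two bonds break, C9-N8 and N3-N1. N1 and N8 leave as dinitrogen, `N#N`. N3, N6 and C9 remain as an open chain, `C[N-][N+]#Cc1ccccc1Br`, which keeps the methyl group and the aryl group. The step drawn here, read from left to right, is a loss of dinitrogen from a 2,5-disubstituted tetrazole to a nitrile imine.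

From these structures one would expect a step that is uphill in electronic energy. The forecaster reasoned that the tetrazole would start out stabilised by its aromatic ring and two ordinary sigma bonds. It reasoned that dinitrogen would not fully repay the high-energy, charge-separated nitrile imine. The forecaster judged that the methyl and aryl groups would matter only modestly. It concluded that no alternative low-energy pathway would open. The barrier should belong to breaking up an aromatic heterocycle while a nitrogen-nitrogen triple bond forms. The barrier was also expected to stand above the products.

How high is the saddle point? Barriers are counted from the reactant at its lowest located minimum; unless something else is named they are given in electronic energy, in the gas phase, at ωB97M-V/def2-TZVP//B3LYP-D3(BJ)/def2-SVP. The climb comes out as a barrier in electronic energy above the reactant at its lowest located minimum at ωB97M-V/def2-TZVP//B3LYP-D3(BJ)/def2-SVP in the gas phase that comes to 49.7 kcal/mol. The blind forecast of 38.0 kcal/mol for the barrier in electronic energy above the reactant at its lowest located minimum at ωB97M-V/def2-TZVP//B3LYP-D3(BJ)/def2-SVP in the gas phase lies 11.7 kcal/mol under the calculated value.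

The bare electronic energy is only the beginning of the series. Zero-point energy is the vibrational energy that a molecule retains even at its lowest vibrational level. With that term included, the calculation reports a barrier in electronic energy with zero-point energy above the reactant at its lowest located minimum at ωB97M-V/def2-TZVP//B3LYP-D3(BJ)/def2-SVP in the gas phase that comes to 46.1 kcal/mol. Going from electronic energy to electronic energy with zero-point energy at B3LYP-D3(BJ)/def2-SVP in the gas phase lowers the barrier, counted from the reactant at its lowest located minimum, by 3.7 kcal/mol. The next kind is enthalpy, with a barrier in enthalpy above the reactant at its lowest located minimum at ωB97M-V/def2-TZVP//B3LYP-D3(BJ)/def2-SVP in the gas phase that comes to 46.7 kcal/mol. Going from electronic energy to enthalpy at B3LYP-D3(BJ)/def2-SVP in the gas phase lowers the barrier, counted from the reactant at its lowest located minimum, by 3.0 kcal/mol. Free energy comes next, with a barrier in free energy (harmonic, 1 atm) above the reactant at its lowest located minimum at ωB97M-V/def2-TZVP//B3LYP-D3(BJ)/def2-SVP in the gas phase that comes to 46.1 kcal/mol. Going from electronic energy to free energy (harmonic, 1 atm) at B3LYP-D3(BJ)/def2-SVP in the gas phase lowers the barrier, counted from the reactant at its lowest located minimum, by 3.6 kcal/mol. A change of standard state gives a barrier in free energy (harmonic, 1 M) above the reactant at its lowest located minimum at ωB97M-V/def2-TZVP//B3LYP-D3(BJ)/def2-SVP in the gas phase that comes to 46.1 kcal/mol. The treatment of the low modes brings a barrier in free energy (low modes after Grimme, 1 atm) above the reactant at its lowest located minimum at ωB97M-V/def2-TZVP//B3LYP-D3(BJ)/def2-SVP in the gas phase that comes to 45.8 kcal/mol. Going from electronic energy to free energy (low modes after Grimme, 1 atm) at B3LYP-D3(BJ)/def2-SVP in the gas phase lowers the barrier, counted from the reactant at its lowest located minimum, by 3.9 kcal/mol. The same treatment at the other standard state yields a barrier in free energy (low modes after Grimme, 1 M) above the reactant at its lowest located minimum at ωB97M-V/def2-TZVP//B3LYP-D3(BJ)/def2-SVP in the gas phase that comes to 45.8 kcal/mol.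

The starting point of the count is the remaining question. One reactant stands on the left, so the count needs no complex of two partners. The minimum at the reactant end of the path is a starting point of its own, and from there the calculation places a barrier in electronic energy above the minimum at the reactant end of the path at ωB97M-V/def2-TZVP//B3LYP-D3(BJ)/def2-SVP in the gas phase that comes to 49.7 kcal/mol.

Where does the step lead? The path shows a reaction energy of 21.1 kcal/mol in electronic energy between the minima at the two ends of the path at B3LYP-D3(BJ)/def2-SVP in the gas phase. The step has a reaction energy of 23.6 kcal/mol in electronic energy between the minima at the two ends of the path at ωB97M-V/def2-TZVP//B3LYP-D3(BJ)/def2-SVP in the gas phase. The calculation gives a reaction energy of 24.9 kcal/mol in electronic energy between the separate, relaxed molecules of the two sides at ωB97M-V/def2-TZVP//B3LYP-D3(BJ)/def2-SVP in the gas phase. The blind forecast of 12.0 kcal/mol for the reaction energy in electronic energy between the separate, relaxed molecules of the two sides at ωB97M-V/def2-TZVP//B3LYP-D3(BJ)/def2-SVP in the gas phase lies 12.9 kcal/mol under the calculated value.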